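Bonds to make and break, read off the labels of `c1cc([C:6](COC/[CH:1]=[CH:5]/[CH:8]=[CH2:7])=[CH2:9])co1>>c1cc([C@@:6]23COC[C@H:1]2[CH:5]=[CH:8][CH2:7][CH2:9]3)co1`: C7-C9 and C1-C6 form, and no bond breaks outright. As drawn, from left to right, this step is an intramolecular Diels-Alder reaction. The reactant is an open-chain ether. On one side of its oxygen, a methylene leads to C1, the end of the four-carbon chain C1, C5, C8, C7, which has double bonds at C5-C1 and C7-C8. On the other side, a methylene leads to C6, which carries a furan ring and is double-bonded to C9. The product is bicyclic: C1, C5, C8, C7, C9 and C6 make a six-membered carbon ring, while C1, C6, the two methylenes and the oxygen make a five-membered ring, and the two rings share C1-C6. C5-C1, C7-C8 and C9-C6 each drop to a single bond, and C8-C5 rises to a double bond. Now the reacting atoms. C1 carries one hydrogen and its ether methylene on both sides. C6 carries the furan ring and its ether methylene, and in the product it has four carbon neighbours and no hydrogen. C7 and C9 each carry two hydrogens on both sides. One set of geometries, optimised at B3LYP-D3(BJ)/def2-SVP, serves both levels; by reaction energy is meant the difference between the reactant and the product, each at its lowest located minimum; electronic energies in the gas phase are used throughout. The reaction energy of this step is -17.9 kcal/mol at B3LYP/def2-SVP, -25.4 kcal/mol at B3LYP-D3(BJ)/def2-SVP: a shift of -7.5 kcal/mol. Among the 360 steps counted for this class, shifts run from -7.7 kcal/mol to -2.5 kcal/mol in eight cases of ten, with a median of -5.7 kcal/mol; among those counted, this step lies inside that span. On a further step of the class, the class's rule gives its reaction energy at B3LYP-D3(BJ)/def2-SVP as the one at B3LYP/def2-SVP less 5.7 kcal/mol, usually to within 3.2 kcal/mol, as far as that span reaches from the median; such a margin covers the move from one level to the other and says nothing of the error left at the second. On this step: -17.9 kcal/mol less 5.7 kcal/mol gives -23.6 kcal/mol, against -25.4 kcal/mol at B3LYP-D3(BJ)/def2-SVP; 1.8 kcal/mol apart, inside the margin.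

How often such an estimate holds was counted on some computed cases of the class; for further cases it may hold less often.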